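Which bonds have to be made and broken between the labelled atoms of `N#C[C:1]1=[CH:3]C[CH:7]=[CH:6]1.N#C[C:5]#[CH:9]>>N#C[C:1]1=[CH:6][C@@H:7]2C[C@H:3]1[CH:9]=[C:5]2C#N`?

The step drawn here, read from left to right, is a Diels-Alder reaction with an alkyne as the dienophile.

Two bonds form, C3-C9 and C7-C5. No bond breaks outright. Four bonds change order: C1-C6 rises to a double bond, C3-C1 drops to a single bond, C6-C7 drops to a single bond, and C9-C5 drops from a triple bond to a double bond.

Where do these atoms sit in the first molecule? It is a five-membered ring of carbon atoms: C1, C3, C6, C7 and one unlabelled methylene carbon. Its double bonds are C3-C1 and C6-C7, and the single bond C1-C6 joins them, so C3 and C7 are the two ends of the diene. The methylene carbon links those two ends directly.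

What do the reacting atoms of the diene bear? C1 bears a cyano group. It stands on an inner carbon of the diene, and C1 takes part in neither new bond. C3, C6 and C7 each bear one hydrogen.

What is the second molecule? It is the alkyne, with C9-C5 as its triple bond. C5 bears a second cyano group, and C9 bears one hydrogen. The new bond C7-C5 therefore ends at the carbon with the cyano group, and the new bond C3-C9 ends at the carbon with the hydrogen.

Which atoms make up the ring at the saddle point? The six reacting atoms form it: C3, C1, C6, C7, C5 and C9.

What is new in the product? It is bicyclic, and the methylene carbon now bridges C3 and C7. Each of these two atoms bears one hydrogen and has only single bonds. The two cyano groups stay on C1 and C5, each on a carbon of a double bond.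

Counted from the separated molecules; in this class two molecules meet at the saddle point; all at B3LYP-D3(BJ)/def2-SVP, geometries and harmonic frequencies too, as ideal gases at 298.15 K and 1 atm each. Added here are the changes in zero-point energy and thermal enthalpy and the entropy term, which is minus the temperature times the change in entropy. A correction of +12.0 kcal/mol leads from 10.8 kcal/mol in electronic energy to 22.8 kcal/mol in free energy. By itself the entropy term is +11.4 kcal/mol: two molecules that moved freely are one unit at the saddle point, and that motion is now vibration. 78 reactions counted for the class: a median correction of +12.2 kcal/mol, four in five between +11.3 kcal/mol and +12.6 kcal/mol; here it lies inside that range. Adding 12.2 kcal/mol to the electronic barrier of each of these reactions gave the one in free energy to within 0.9 kcal/mol in at least four cases in five: the margin to keep. Here: 10.8 kcal/mol plus 12.2 kcal/mol makes 23.0 kcal/mol, against 22.8 kcal/mol computed: 0.2 kcal/mol apart, inside the margin.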